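Look at what sits around the reacting atoms in the step as drawn: `COC(=O)[C:4]1=[CH:1][C@@H:6]2C[C@H](c3nccs3)[C@H:5]1[O:2][C:7]2=O>>COC(=O)[C:4]1=[CH:5][C@@H](c2nccs2)C[CH:6]=[CH:1]1.O=[C:7]=[O:2]`. As drawn, from left to right, this step is a retro-Diels-Alder loss of carbon dioxide from the bicyclic adduct of a 2-pyrone and an alkene. C4 carries the methyl ester group and a double bond to C1, which bears one hydrogen. C5 bears one hydrogen and the lactone oxygen O2, and its neighbour on the saturated side is the carbon that holds the thiazole ring, joined through the ring carbon between nitrogen and sulfur. C6 bears one hydrogen and the lactone carbonyl carbon C7, and its neighbour on the saturated side is a methylene group. The molecule is built on a six-membered carbon ring of C4, C1, C6, the methylene carbon, the thiazole-bearing carbon and C5. A lactone link of O2 and C7 joins C5 to C6, with the carbonyl oxygen on C7. Two bonds break: C6-C7 and C5-O2. C7 leaves with both its oxygens as carbon dioxide, and O2-C7 rises to a double bond. The carbon ring comes out as a conjugated diene: C4-C5 rises to a double bond, C6-C1 rises to a double bond, and C1-C4 drops to a single bond. C5 and C6 now carry one hydrogen each on their double bonds, and C4 carries the ester on its double bond. Both barriers are electronic energies in the gas phase, counted from the reactant at its lowest located minimum, on geometries from B3LYP-D3(BJ)/def2-SVP. At B3LYP-D3(BJ)/def2-SVP this step's barrier is 34.1 kcal/mol, at B3LYP-D3(BJ)/def2-TZVP 31.1 kcal/mol: a move by -3.0 kcal/mol. The class's own record, 244 steps computed alike: a median move of -2.4 kcal/mol, eight of ten from -3.0 kcal/mol to -1.9 kcal/mol: this step lies at the lower edge of that span. An estimate for a next step of the class computed alike: its barrier at B3LYP-D3(BJ)/def2-SVP and the class's median on top, 0.6 kcal/mol either way, for the barrier at B3LYP-D3(BJ)/def2-TZVP; eight of ten or more of the counted steps bear that out. This step's own two misses: 3.0 kcal/mol with nothing added, 0.6 kcal/mol with the median added (31.7 kcal/mol against 31.1 kcal/mol); the second is within the allowance. This step belongs to the 244 steps counted. On the same geometries the more reliable ωB97M-V/def2-TZVP gives this step a barrier of 40.8 kcal/mol.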